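Question: in the step `FC(F)(F)[c:5]1nc[cH:1][n:6][n:3]1.CC(C)(C(=O)C(F)(F)F)[C:2]#[CH:4]>>CC(C)(C(=O)C(F)(F)F)[c:2]1[cH:1]cn[c:5](C(F)(F)F)[cH:4]1.[N:6]#[N:3]`, which bonds change, in what sequence, and over what barrier?

C5-C4 and C1-C2 have to form, and C5-N3 and N6-C1 have to break. In `FC(F)(F)[c:5]1nc[cH:1][n:6][n:3]1`, C5 carries the trifluoromethyl group and is bonded to N3, N3 is bonded to N6, and N6 is bonded to C1, which bears a hydrogen. Between C5 and C1 lie N3 and N6 on one side of the ring. In `CC(C)(C(=O)C(F)(F)F)[C:2]#[CH:4]`, C4 is the terminal alkyne carbon with its hydrogen, and C2 bears the quaternary carbon with two methyl groups and the trifluoroacetyl group. N3 and N6 leave as dinitrogen, `N#N`, and the new ring of `CC(C)(C(=O)C(F)(F)F)[c:2]1[cH:1]cn[c:5](C(F)(F)F)[cH:4]1` holds C1, C2, C4 and C5, with the trifluoromethyl group on C5 and the side chain on C2.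

As drawn, from left to right, this step is a Diels-Alder reaction of a triazine or pyridazine with an alkyne in which dinitrogen leaves in the same kinetic step. From the saddle point the path followed at this level leads down to the aromatic ring and dinitrogen and passes the bicyclic adduct's geometry without stopping at a minimum.

For the energies, the level is B3LYP-D3(BJ)/def2-SVP in the gas phase and the energies are given in electronic energy, unless something else is named; a barrier is counted from the complex of the two partners. For the bonds, the bond orders are of Wiberg's kind, in the IAO basis and the charges are IAO charges. As to its course, the path runs in two stages through a single transition state, with no minimum between them.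

Where on this path does the transition state lie? The transition state comes at 16% of the stretch of the path in which the bonds change. The four forming and breaking bonds have made 20% of their change in bond order at the transition state, on average: by that measure (under 40% early, over 60% late) it is early; where it lies on the way, in per cent of the stretch, is another measure.

How high is that saddle point? The calculation finds a barrier of 25.1 kcal/mol at B3LYP-D3(BJ)/def2-SVP in the gas phase, in electronic energy, above the complex of the two partners, beside a barrier of 26.4 kcal/mol at ωB97M-V/def2-TZVP//B3LYP-D3(BJ)/def2-SVP in the gas phase, in electronic energy, above the complex of the two partners.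

Do the two new bonds, C5-C4 and C1-C2, change one after the other or side by side? Along the path C5-C4 and C1-C2 change together. And how do the two breaking bonds stand against the new ones? Along the path C5-C4 changes before C5-N3, and along the path N6-C1 lags behind C1-C2. At the saddle point itself, how do C1-C2 and C5-N3 compare? At the transition state, C1-C2 and C5-N3 are about equally far along.

The atoms to look at now are C5 and C1, where C5-C4 and C1-C2 form. 25% into the stretch of the path in which the bonds change, the electronic energy at B3LYP-D3(BJ)/def2-SVP in the gas phase stands at 16.8 kcal/mol above the complex of the two partners; C5-C4 is 1.88 Å long (bond order 0.68), C1-C2 is 2.04 Å long (0.59), C5-N3 is 1.43 Å long (1.05), N6-C1 is 1.42 Å long (1.12).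

Then the bonds to look at are C5-N3 and N6-C1, which tie N3 and N6 to the ring. 98% into that stretch the energy stands at -64.6 kcal/mol; C5-C4 is 1.41 Å long (bond order 1.32), C1-C2 is 1.41 Å long (1.33), C5-N3 is 2.29 Å long (0.09), N6-C1 is 2.33 Å long (0.09).

From the point at 98% of that stretch the energy has 33.2 kcal/mol yet to fall to the minimum at the product end of the path. The step has a reaction energy of -97.8 kcal/mol at B3LYP-D3(BJ)/def2-SVP in the gas phase, in electronic energy, between the minima at the two ends of the path.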